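Start with what hangs on the reacting atoms. The reaction as drawn is `Clc1ccc([C:7]#[N+:1][S-:6])cc1.CC(=O)[C:8]#[CH:9]>>CC(=O)[c:8]1[c:7](-c2ccc(Cl)cc2)[n:1][s:6][cH:9]1`.

The left-hand partner is a nitrile sulfide: a chain of three atoms, C7, N1 and S6, with a triple bond drawn between C7 and N1, a formal plus on N1 and a formal minus on S6. C7 carries the chlorophenyl group, a benzene ring with the chlorine opposite the point of attachment. S6 carries nothing else and stands at the end of the chain.

The other partner is a small terminal alkyne. C8 bears the acetyl group and C9 bears a single hydrogen, so the two ends of the triple bond C8-C9 differ.

Now bring the ends together. The chain offers C7 and S6, the alkyne offers C8 and C9, and these can pair up in two ways. The drawn product shows one of them: C7-C8 forms between the carbon with the aryl group and the carbon with the acetyl group, and those two groups stand on neighbouring ring atoms in the product. S6-C9 forms at the end of the alkyne that carries the hydrogen. Two bonds form in the same step, and none breaks as drawn.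

Walk round the product: C8, C7, N1, S6, C9 and back to C8. That is a five-membered ring, an isothiazole, with nitrogen and sulfur bonded to one another. On the left S6 has N1 as its one neighbour; on the right it has N1 and C9. C9 keeps its hydrogen, the only one on the ring. C7-N1 and C8-C9, each drawn as a triple bond on the left, are ring bonds of the isothiazole on the right. The formal charges of the chain are gone from the drawing of the product, and every atom of both partners is still there.

Each number in a solvent rests on single points at the gas-phase geometries, in electronic energy at B3LYP-D3(BJ)/def2-SVP, and is set against the gas phase; the barrier is counted from the complex of the two partners; up to 0.5 kcal/mol counts as about the same.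

The saddle point here is the one on the way to the new bonds C7-C8 and S6-C9.

The calculation gives this step a barrier of 10.5 kcal/mol in the gas phase.

In the conductor-like model acetonitrile raises the barrier by 0.7 kcal/mol and toluene raises it by 0.3 kcal/mol: the second counts as about the same as in the gas phase.

In SMD acetonitrile raises the barrier by 1.2 kcal/mol and toluene raises it by 0.9 kcal/mol.

Between the conductor-like model and SMD the barrier differs most for toluene: by 0.6 kcal/mol, SMD's being the higher.

The charges are IAO charges.

As drawn, the labelled atoms are C7, N1 and S6 of the chain and C8 and C9 of the alkyne: C7-C8 and S6-C9 form at them, and C7-N1 and C8-C9 are the two multiple bonds that change.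

The labelled atoms bear 0.14 e more charge, whatever its sign, at the transition state than at the reactant end of the path.

In every 100 steps computed alike whose labelled atoms bear over 0.10 e more charge, signs aside, at the transition state, acetonitrile in the conductor-like model lowers the barrier in 64, raises it in 15 and leaves it about the same in 21: this step belongs to the 15 with the higher barrier; in SMD acetonitrile raises this step's barrier.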